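`C=CC/[N+:8]([O-:4])=[CH:5]/c1ccccc1.FC(F)(F)[C:6]#[CH:7]`

Student: Can you walk me through what happens when this nitrone meets this alkyne, starting from the drawing?

Tutor: Gladly. We begin with what sits on the atoms that react. C5 carries the phenyl ring and one hydrogen, and a double bond joins it to N8. N8 carries the allyl group and holds the formal positive charge. O4 is bonded to N8 and holds the formal negative charge. In the alkyne, C6 carries the trifluoromethyl group and C7 carries one hydrogen. Here is the whole reaction as drawn, with those labels on the atoms: `C=CC/[N+:8]([O-:4])=[CH:5]/c1ccccc1.FC(F)(F)[C:6]#[CH:7]>>C=CC[N:8]1[O:4][C:6](C(F)(F)F)=[CH:7][C@@H:5]1c1ccccc1`

As drawn, from left to right, this step is a 1,3-dipolar cycloaddition of a nitrone to an alkyne.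

Read the two sides of the arrow against each other. The atoms C5, N8 and O4 form one chain of three, and C6 and C7 are the two carbons of the triple bond. C5-C7 is a new bond, joining the carbon with the phenyl ring to the carbon with the hydrogen. O4-C6 is a new bond, joining the oxygen to the carbon with the trifluoromethyl group. C5-N8 drops to a single bond, and C7-C6 drops to a double bond. On the right of the arrow stands a ring of five atoms. The trifluoromethyl group sits on the ring carbon bonded to oxygen, and the phenyl ring sits on the ring carbon bonded to nitrogen. The allyl group stays on the ring nitrogen.

Two conventions before we walk along the path. Unless something else is named, an energy here is an electronic energy at B3LYP-D3(BJ)/def2-SVP in the gas phase and a barrier is counted from the complex of the two partners. Bond orders are Wiberg bond orders in the IAO basis.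

Take the pair C5 and C7 and the pair O4 and C6. In the calculation, at 1% of the stretch of the path in which the bonds change, the electronic energy at B3LYP-D3(BJ)/def2-SVP in the gas phase is 5.0 kcal/mol above the complex of the two partners, with C5-C7 at 2.71 Å (bond order 0.05), O4-C6 at 2.45 Å (0.07).

How high is the barrier? The climb comes out as a 13.7 kcal/mol barrier at B3LYP-D3(BJ)/def2-SVP in the gas phase, in electronic energy, above the complex of the two partners. Beside it stands a 14.9 kcal/mol barrier at ωB97M-V/def2-TZVP//B3LYP-D3(BJ)/def2-SVP in the gas phase, in electronic energy, above the complex of the two partners.

Where does the transition state lie? Early or late is judged here by the bond orders: on average the two forming bonds have come 32% of their way at the transition state (early under 40%, late over 60%), which makes it early; the place on the way, in per cent of the stretch, is a second measure. By that second measure, 44% of the stretch of the path in which the bonds change lies before the transition state. The path has a single stage.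

Now look again at C5-C7 and O4-C6. In the computed path, at 98% of the stretch of the path in which the bonds change, the electronic energy at B3LYP-D3(BJ)/def2-SVP in the gas phase is 27.9 kcal/mol below the complex of the two partners, with C5-C7 at 1.60 Å (bond order 0.94), O4-C6 at 1.43 Å (0.98).

The path goes on beyond the point at 98% of that stretch: the energy there is still 12.5 kcal/mol above the minimum at the product end of the path. The step has a reaction energy of -40.4 kcal/mol at B3LYP-D3(BJ)/def2-SVP in the gas phase, in electronic energy, between the minima at the two ends of the path.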